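Start with what you can read off the drawing, the groups on and next to the reacting atoms: `C=CC[N+:7](=[CH2:2])[O-:5].C[C:6](C=O)=[CH2:9]>>C=CC[N:7]1[CH2:2][C@:6](C)(C=O)[CH2:9][O:5]1`. As drawn, from left to right, this step is a 1,3-dipolar cycloaddition of a nitrone to an alkene. What sits in the nitrone, `C=CC[N+:7](=[CH2:2])[O-:5]`? Its nitrogen, N7, carries the positive charge and an allyl group, and it is double-bonded to the methylene carbon C2. N7 also holds O5, which carries the negative charge. And the alkene, `[CH2:9]=[C:6](C)C=O`? Its double bond joins C6 to the methylene carbon C9, and C6 bears a methyl group and a formyl group. Which bonds have to change? Two bonds form: C2-C6 links the methylene carbon of the nitrone to the substituted alkene carbon, and O5-C9 links the oxygen to the methylene carbon of the alkene. C2-N7 drops to a single bond, and so does C6-C9. What do you have at the end? You have `C=CC[N:7]1[CH2:2][C@:6](C)(C=O)[CH2:9][O:5]1`, with a new five-membered ring that holds oxygen and nitrogen as neighbours. N7 and O5 are now neutral, and C6 bears four carbon neighbours.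

One level throughout, B3LYP-D3(BJ)/def2-SVP, geometries and harmonic frequencies included; 298.15 K, ideal gases at 1 atm each; in this class two molecules meet at the saddle point; each barrier is taken from the separated molecules. The path computed for this step runs through the exo saddle point. From electronic to Gibbs free energy a barrier adds three changes: zero-point energy, thermal enthalpy, and entropy times minus the temperature. This step's barrier: 7.1 kcal/mol in electronic energy, 21.6 kcal/mol in free energy; the correction is +14.5 kcal/mol. By itself the entropy term is +13.6 kcal/mol: two molecules that moved freely are one unit at the saddle point, and that motion is now vibration. 318 steps of the class are counted: their median correction is +14.6 kcal/mol, and four of five run from +13.6 kcal/mol to +15.5 kcal/mol; this step's correction lies inside that range. An estimate for a further step of the class: its electronic barrier and 14.6 kcal/mol on top, give or take 1.0 kcal/mol; at least four counted steps in five bear that out. For this step the sum is 21.7 kcal/mol, the computed barrier 21.6 kcal/mol: a gap of 0.1 kcal/mol, inside the margin.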